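`C/[CH:2]=[CH:8]/[CH2:4][O:9]/[CH:1]=[CH:7]/C(F)(F)F>>C[C@H:2]([CH:8]=[CH2:4])[C@@H:7](C(F)(F)F)[CH:1]=[O:9]`

`CO/[CH:7]=[CH:1]/[O:9][CH2:4]/[CH:8]=[CH:2]/C>>CO[C@@H:7]([C@@H:2](C)[CH:8]=[CH2:4])[CH:1]=[O:9]`

One class holds both reactions shown: taken from left to right as drawn, either one is a Claisen-type [3,3]-sigmatropic rearrangement of an allyl vinyl or allyl aryl ether, sulfide or amine.

One group separates the two structures: C7 carries a trifluoromethyl group in the trifluoromethyl member and a methoxy group in the methoxy member. The left-hand side of each reaction is one open-chain ether, with O9 bonded to both C1 and C4. From O9 one arm runs through C1 to C7, the other through C4 and C8 to C2, which bears a methyl group. The right-hand side of each reaction is one open-chain aldehyde, with C1 as the aldehyde carbon and C4 as the end carbon of an alkene. The same changes apply to both members. The right-hand side has a new single bond, C7-C2, and the bond O9-C4 is gone. C1-O9 rises to a double bond, and so does C4-C8. C7-C1 drops to a single bond, and so does C8-C2. The changed group stands directly on C7, an atom whose bonds change, on both sides. On the left-hand side C7 is a doubly bonded carbon with C1 as its neighbour. On the right-hand side C7 is a saturated carbon between C1 and C2.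

Structures are not part of the comparison: reactants and products are those of B3LYP-D3(BJ)/def2-SVP, and so are the harmonic frequencies; the level B3LYP-D3(BJ)/def2-SVP and the gas phase are common to the four reaction energies; which member has the lower, that is the more negative, reaction energy is said only for differences above 1.0 kcal/mol; right-hand side less left-hand side, taken between the reactant and the product, each at its lowest located minimum: that is either member's reaction energy; free energy is meant at 298.15 K, with each molecule as an ideal gas at 1 atm.

In electronic energy, -10.9 kcal/mol is computed as the reaction energy of the trifluoromethyl member, -15.1 kcal/mol as that of the methoxy member; the methoxy member's reaction energy is the lower of the two, by 4.2 kcal/mol.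

In free energy the reaction energy of the trifluoromethyl member is -10.6 kcal/mol and that of the methoxy member -16.0 kcal/mol: a difference of 5.4 kcal/mol, and the methoxy member lies lower.

The methoxy member's reaction energy less the trifluoromethyl member's equals the energy of an exchange on paper, in which the methoxy member's reaction runs forwards and the trifluoromethyl member's backwards.

Between electronic energy and free energy the shifts in reaction energy are +0.3 kcal/mol for the trifluoromethyl member, -0.9 kcal/mol for the methoxy member; with its sign, the difference is -4.2 kcal/mol before and -5.4 kcal/mol after the change, 1.2 kcal/mol apart.

For 1,477 pairs from 1,515 reactions of the class, the median sizes are 0.7 kcal/mol for the shift of a reaction energy and 0.6 kcal/mol for the change of a difference; in eight pairs out of ten the change stays at 1.2 kcal/mol or less; of 1,083 pairs with a lower member in electronic energy, that member is still the lower in free energy in 939, the other one in none, and the call is too close in 144; that count includes this pair.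

In the case of one more pair from this class, take the difference in free energy to be its value in electronic energy: within 1.2 kcal/mol of that value eight times out of ten; the ranking is kept in 939 of 1,083 ranked pairs; for a single reaction energy the median shift is 0.7 kcal/mol, above the difference's 0.6 kcal/mol yet under two times that; the counts compare one setting with the other and give no verdict on the harmonic treatment.

This pair's own difference changes by 1.2 kcal/mol between the two settings, within the rule's 1.2 kcal/mol; and the methoxy member keeps the lower reaction energy from electronic energy to free energy.

How often such an estimate holds was counted on some computed cases of the class; for further cases it may hold less often.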